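In `N#CC[C:2]#[C:9][CH2:8][S:1][CH:4]=[CH2:5]>>N#CC[C:2]([CH2:5][CH:4]=[S:1])=[C:9]=[CH2:8]` the bond C5-C2 has to be made and the bond S1-C8 has to be broken. What else must change to get there? Start with the reactant, `N#CC[C:2]#[C:9][CH2:8][S:1][CH:4]=[CH2:5]`: S1 carries C4, which is doubly bonded to C5, and on its other side C8, which is joined to C9 of the triple bond C9-C2. C2 carries the chain with the cyano group. Now the product, `N#CC[C:2]([CH2:5][CH:4]=[S:1])=[C:9]=[CH2:8]`: C4-S1 rises to a double bond, C5-C4 drops to a single bond, C8-C9 rises to a double bond, and C9-C2 is drawn double where it was triple.

As drawn, from left to right, this step is a propargyl Claisen-type [3,3]-sigmatropic rearrangement to an allene.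

On which structures do the energies rest? The saddle point and the minima on both sides were optimised at B3LYP-D3(BJ)/def2-SVP, and at the saddle point the reacting atoms form a ring of six atoms. Every other level here is a single point on those structures. Three questions stay open: how high is the barrier at the level of the geometry, what do the other levels give for this same saddle point, and how large is each difference?

To begin with the count itself, energies are given in electronic energy at B3LYP-D3(BJ)/def2-SVP in the gas phase and a barrier is counted from the reactant at its lowest located minimum, unless something else is named. For the level of the geometry the calculation finds a barrier that comes to 20.6 kcal/mol above the reactant at its lowest located minimum, in electronic energy at B3LYP-D3(BJ)/def2-SVP in the gas phase.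

What comes out with a second functional and the basis set kept? That single point yields a barrier that comes to 21.5 kcal/mol above the reactant at its lowest located minimum, in electronic energy at PBE0-D3(BJ)/def2-SVP//B3LYP-D3(BJ)/def2-SVP in the gas phase. And with a third functional and another basis set? The computed value is a barrier that comes to 26.1 kcal/mol above the reactant at its lowest located minimum, in electronic energy at ωB97X-D/6-311+G(d,p)//B3LYP-D3(BJ)/def2-SVP in the gas phase. The same functional in a further basis set? Next comes a barrier that comes to 27.2 kcal/mol above the reactant at its lowest located minimum, in electronic energy at ωB97X-D/def2-TZVP//B3LYP-D3(BJ)/def2-SVP in the gas phase. And a last functional, in that basis set? Here the calculation arrives at a barrier that comes to 26.7 kcal/mol above the reactant at its lowest located minimum, in electronic energy at ωB97M-V/def2-TZVP//B3LYP-D3(BJ)/def2-SVP in the gas phase.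

And the product: where does it lie against the reactant? The level of the geometry gives a reaction energy of -10.5 kcal/mol between the reactant and the product, each at its lowest located minimum, in electronic energy at B3LYP-D3(BJ)/def2-SVP in the gas phase. The second functional brings a reaction energy of -10.5 kcal/mol between the reactant and the product, each at its lowest located minimum, in electronic energy at PBE0-D3(BJ)/def2-SVP//B3LYP-D3(BJ)/def2-SVP in the gas phase. The third functional brings a reaction energy of -9.1 kcal/mol between the reactant and the product, each at its lowest located minimum, in electronic energy at ωB97X-D/6-311+G(d,p)//B3LYP-D3(BJ)/def2-SVP in the gas phase in its first basis set. In its second basis set the computed value is a reaction energy of -7.3 kcal/mol between the reactant and the product, each at its lowest located minimum, in electronic energy at ωB97X-D/def2-TZVP//B3LYP-D3(BJ)/def2-SVP in the gas phase. The last functional brings a reaction energy of -6.8 kcal/mol between the reactant and the product, each at its lowest located minimum, in electronic energy at ωB97M-V/def2-TZVP//B3LYP-D3(BJ)/def2-SVP in the gas phase.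

What remains is the size of each difference in the barrier, taken against the level of the geometry and in the same order. How large is the gap for the second functional? From B3LYP-D3(BJ)/def2-SVP to PBE0-D3(BJ)/def2-SVP//B3LYP-D3(BJ)/def2-SVP the barrier, counted from the reactant at its lowest located minimum, moves by 0.9 kcal/mol: the two values count as about the same; both barriers are in electronic energy in the gas phase. For the third functional in its first basis set? From B3LYP-D3(BJ)/def2-SVP to ωB97X-D/6-311+G(d,p)//B3LYP-D3(BJ)/def2-SVP the barrier, counted from the reactant at its lowest located minimum, rises by 5.5 kcal/mol; both barriers are in electronic energy in the gas phase. In its second basis set? From B3LYP-D3(BJ)/def2-SVP to ωB97X-D/def2-TZVP//B3LYP-D3(BJ)/def2-SVP the barrier, counted from the reactant at its lowest located minimum, rises by 6.6 kcal/mol; both barriers are in electronic energy in the gas phase. And for the last functional? From B3LYP-D3(BJ)/def2-SVP to ωB97M-V/def2-TZVP//B3LYP-D3(BJ)/def2-SVP the barrier, counted from the reactant at its lowest located minimum, rises by 6.1 kcal/mol; both barriers are in electronic energy in the gas phase.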